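How close can somebody get to this transition state from the structures alone?

Let us begin with what the forecaster could see, and what it could not. It had the drawn structures, the bonds that change, the level, the medium and the question; it had no number from the calculation. The drawing in front of it was `COC(=O)[C:6]#[N+:9][N-:1]C.FC[C:4]#[CH:7]>>COC(=O)[c:6]1[n:9][n:1](C)[c:4](CF)[cH:7]1`. The step drawn here, read from left to right, is a 1,3-dipolar cycloaddition of a nitrile imine to an alkyne. Partner A is `C[N-:1][N+:9]#[C:6]C(=O)OC`, which bears N1, C6 and N9, and partner B is `[CH:7]#[C:4]CF`, which bears C4 and C7.

Read the drawing slowly. In partner A, C6 bears the ester group, N9 sits between C6 and N1, and N1 bears the methyl group. In partner B, C7 is the terminal alkyne carbon and C4 bears the fluoromethyl group. C6-C7 and N1-C4 form, and a ring of five atoms closes.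

Now follow the forecaster's thinking. The forecaster reasoned that the ester group would lower the acceptor orbital of the dipole. It expected the largest orbital coefficient of the dipole to sit on the carbon terminus. It reasoned that C7 would be the more accessible alkyne carbon. The forecaster expected the interaction of C6 with C7 to be the stronger one, and it expected the two forming lengths to differ for that reason. The forecaster judged nitrile imines to be reactive dipoles. It expected a strongly exothermic addition, and it concluded that the barrier above the weakly bound complex should be low. A strongly exothermic addition should have an early transition state, with both forming bonds still long. Those were the commitments: one barrier, two lengths and an early saddle point.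

Now we can turn to the calculation and take one quantity at a time. To fix the terms, here the level is ωB97M-V/def2-TZVP//B3LYP-D3(BJ)/def2-SVP in the gas phase, energies are told in electronic energy and a barrier is measured from the complex of the two partners, save where something else is named. Between the two ends of the path the calculation finds a reaction energy of -111.2 kcal/mol in electronic energy between the minima at the two ends of the path at ωB97M-V/def2-TZVP//B3LYP-D3(BJ)/def2-SVP in the gas phase.

How high is the climb on the way there? The computed climb is a barrier of 9.8 kcal/mol in electronic energy above the complex of the two partners at ωB97M-V/def2-TZVP//B3LYP-D3(BJ)/def2-SVP in the gas phase. The blind forecast of 11.5 kcal/mol for the barrier in electronic energy above the complex of the two partners at ωB97M-V/def2-TZVP//B3LYP-D3(BJ)/def2-SVP in the gas phase proved 1.7 kcal/mol too high, which counts as a hit.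

What does that climb consist of? Look at each partner in turn. The electronic distortion energy of partner B at B3LYP-D3(BJ)/def2-SVP in the gas phase, 3.0 kcal/mol, is smaller than that of partner A, 10.0 kcal/mol. Set against this distortion stands an electronic interaction energy of -12.3 kcal/mol between the two distorted partners at the transition state at B3LYP-D3(BJ)/def2-SVP in the gas phase.

What about the frontier orbitals of each partner? Partner A has the HOMO of partner A at -6.5 eV at B3LYP-D3(BJ)/def2-SVP and the LUMO of partner A at -1.2 eV at B3LYP-D3(BJ)/def2-SVP. Partner B has the HOMO of partner B at -7.8 eV at B3LYP-D3(BJ)/def2-SVP and the LUMO of partner B at 0.1 eV at B3LYP-D3(BJ)/def2-SVP. The gap from the HOMO of partner A to the LUMO of partner B at B3LYP-D3(BJ)/def2-SVP, 6.7 eV, and the gap from the HOMO of partner B to the LUMO of partner A at B3LYP-D3(BJ)/def2-SVP, 6.5 eV, are about the same.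

Next, go to the geometry of the saddle point and take the forming bonds one at a time. The optimised structure has C6-C7 at 2.27 Å at the transition state. The forecast of 2.25 Å for C6-C7 proved 0.02 Å too short, which counts as a hit. The second new contact comes with N1-C4 at 2.56 Å. The forecast of 2.55 Å for N1-C4 proved 0.01 Å too short, which counts as a hit. For scale, the finished ring holds C6-C7 at 1.42 Å at the product end of the path and N1-C4 at 1.37 Å.

One question remains: how far has the electronic structure moved at the saddle point? Charges are IAO charges and bond orders are Wiberg bond orders in the IAO basis, at B3LYP-D3(BJ)/def2-SVP. The new bonds stand at a bond order of 0.22 for C6-C7 at the transition state and a bond order of 0.13 for N1-C4. The bonds already present between the reacting atoms stand at a bond order of 1.54 for N9-N1, a bond order of 1.99 for C6-N9 and a bond order of 2.66 for C7-C4. Across the two molecules, the saddle point carries a net charge of 0.01 e on partner A at the transition state and a net charge of -0.01 e on partner B at the transition state. C6-C7 has made 17% of its change in bond order at the transition state, and N1-C4 has made 10% of its change in bond order. The two forming bonds have made 14% of their change in bond order on average. The path runs in one stage. The blind forecast that the transition state would be early holds: the saddle point is early.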